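What could the forecaster see? Structures, the list of changing bonds, the level and the medium. No number of the calculation, no geometry of the saddle point. I take the same position and read the drawing myself.

The reactant is `C[C:8](=[N:5][CH:2](C)[NH2:9])[CH3:3]`. I go round the named atoms. H9 sits on N9. N9 is bonded to C2. C2 is bonded to N5. N5 is double-bonded to C8. C8 carries the methyl carbon C3. That is a chain of six atoms, so a ring of six closes when H9 meets C3.

Now the products: `[H]/[N:9]=[CH:2]/C`, `C[C:8]#[N:5]` and `[CH4:3]`. One molecule on one side, three on the other. I list what must change. C3-H9 forms. N9-H9 breaks. C2-N5 breaks. C3-C8 breaks. In the drawing C2-N9 rises to a double bond. The bond from C8 to N5 is drawn double in the reactant and triple in the product.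

Next, the forecaster's reasoning. The forecaster pictured a single cyclic fragmentation in which methane is expelled. It reasoned that breaking a carbon-carbon single bond to a methyl group would be costly. It thought that the methyl carbon would be a poor place to deliver a hydrogen, since it has no lone pair and no pi system to help the new bond. It reasoned that the amine hydrogen would not be acidic. From these points the forecaster expected a barrier like those of thermal fragmentations that give methane. For the geometry, the forecaster expected the bond from C8 to the methyl carbon to be substantially stretched. It expected the new bond from C3 to H9 to stand roughly in the middle of its change. The forecaster concluded that bond breaking and bond making would be about equally advanced, so the transition state should be central.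

Now the calculation. Geometry comes before energy. The calculation gives a saddle point with C3-H9 at 1.65 Å and N9-H9 at 1.12 Å and C2-N5 at 2.08 Å and C3-C8 at 2.39 Å at the transition state.

Lengths alone do not say how far each bond has changed. I need a definition: by bond order is meant the Wiberg bond order in the IAO basis, by charge the IAO charge, at B3LYP-D3(BJ)/def2-SVP on the data set's geometries. On the hydrogen transfer: C3-H9 stands at 25% of its change in bond order at the transition state, and N9-H9 stands at 29% of its change in bond order. So C3-H9 is less far along than the forecaster expected. On the carbon-nitrogen and the carbon-carbon bond: C2-N5 stands at 67% of its change in bond order, and C3-C8 stands at 68% of its change in bond order. I set the two pairs side by side. At the transition state, C3-C8 is further along than C3-H9. Here bond breaking is ahead of bond making, whereas the forecaster expected them to be about equally advanced. At the transition state, C2-N5 is further along than N9-H9. Over all four, on average the four forming and breaking bonds stand at 47% of their change in bond order at the transition state. The calculation also gives a synchronicity of 0.71 at the transition state.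

What about the methyl carbon between its two bonds? The calculation puts -0.68 e on C3 at the transition state, beside 0.24 e on H9.

Now the energies. The convention comes before any of them: energies are given in electronic energy at B3LYP-D3/TZVP in the gas phase, unless something else is named, and a barrier is counted from the reactant as the data set optimised it on its own. The RGD1 data set reports no path followed from this saddle point at a DFT level; it assigned the saddle point to this reaction with a trained classifier; the energies, at B3LYP-D3/TZVP, are the set's own, and the bond orders and charges are ours, at B3LYP-D3(BJ)/def2-SVP on the set's geometries. How high is the climb? The calculation gives a 72.4 kcal/mol barrier in electronic energy at B3LYP-D3/TZVP in the gas phase (above the reactant as the data set optimised it on its own). Where do the three products stand? The calculation gives a reaction energy in electronic energy at B3LYP-D3/TZVP in the gas phase (between the molecules of the two sides, each as the data set optimised it on its own) that comes to 13.8 kcal/mol. For the way back, the calculation gives a 58.7 kcal/mol reverse barrier in electronic energy at B3LYP-D3/TZVP in the gas phase (above the separate products, each as the data set optimised it on its own).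

Now the verdicts, item by item. On the barrier: the blind forecast of 68.0 kcal/mol for the barrier in electronic energy at B3LYP-D3/TZVP in the gas phase (above the reactant as the data set optimised it on its own) lies 4.4 kcal/mol under the calculated value. On the new bond to the methyl carbon: the blind forecast of 1.45 Å for C3-H9 at the transition state is 0.20 Å shorter than the calculated value. On the breaking carbon-carbon bond: the forecast of 2.20 Å for C3-C8 is 0.19 Å shorter than the calculated value. On the position of the saddle point: the blind forecast that the transition state would be central holds: the saddle point is central.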